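`C[C:6]1=[C:5](c2ccc(Br)cc2)[CH2:3][N:8]=[N:9][CH2:2]1`

Look at the drawing before anything else, and you will see what sits around the reacting atoms. The ring carbon C6 carries a methyl group, C5 carries a bromophenyl group, and a double bond joins C5 to C6. C2 and C3 are methylene carbons: C2 stands next to C6 and is bonded to N9, while C3 stands next to C5 and is bonded to N8. A double bond joins N8 to N9. Here is the step as drawn: `C[C:6]1=[C:5](c2ccc(Br)cc2)[CH2:3][N:8]=[N:9][CH2:2]1>>C[C:6]([C:5](c1ccc(Br)cc1)=[CH2:3])=[CH2:2].[N:8]#[N:9]`. The step drawn here, read from left to right, is a retro-Diels-Alder loss of dinitrogen from a 3,6-dihydropyridazine to a diene. You can read off the drawing that two bonds break, C3-N8 and C2-N9.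

What would you expect from these structures alone? The forecaster reasoned that both carbon-nitrogen bonds would stretch in the same smooth motion, with no intermediate and no second stage. It reasoned that the loss of dinitrogen should carry an enormous driving force, so the transition state should be early. The forecaster argued that the barrier should lie below those of comparable hydrocarbon cases, since the azo unit should already pay for part of the new triple bond. Stretching C2-N9 ahead of C3-N8 should put allylic character over C2, C6 and C5, with the aryl group at a terminal position. Stretching C3-N8 ahead would set the aryl group on the central allylic carbon, and that should help less. The forecaster concluded that C2-N9 would run slightly ahead of C3-N8.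

Now let us follow the path. For what comes now, energies are given in electronic energy at B3LYP-D3(BJ)/def2-SVP in the gas phase, unless something else is named, and a barrier is counted from the minimum at the reactant end of the path. By bond order is meant the Wiberg bond order in the IAO basis, by charge the IAO charge. Fix your eye on C3-N8 and C2-N9 in the calculated path: 1% into the stretch of the path in which the bonds change, the electronic energy at B3LYP-D3(BJ)/def2-SVP in the gas phase stands at 3.0 kcal/mol above the minimum at the reactant end of the path; C3-N8 is 1.54 Å long (bond order 0.92), C2-N9 is 1.57 Å long (0.90).

How high is the barrier? The calculation gives a barrier in electronic energy above the minimum at the reactant end of the path at B3LYP-D3(BJ)/def2-SVP in the gas phase that comes to 11.7 kcal/mol. Beside it stands a barrier in electronic energy above the minimum at the reactant end of the path at ωB97M-V/def2-TZVP//B3LYP-D3(BJ)/def2-SVP in the gas phase that comes to 14.7 kcal/mol. On the height, the blind forecast of 28.0 kcal/mol for the barrier in electronic energy above the minimum at the reactant end of the path at B3LYP-D3(BJ)/def2-SVP in the gas phase lies 16.3 kcal/mol over the calculated value.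

Where does the transition state lie? The transition state lies at 29% of the stretch of the path in which the bonds change. The blind forecast that the transition state would be early does not hold: judged by how far the bond changes have come, the transition state is central.

Now take the two bonds that break: C3-N8 is half changed at 37% of the stretch of the path in which the bonds change, and C2-N9 is half changed at 34% of that stretch. As for the sequence, the blind forecast that C2-N9 would change before C3-N8 along the path stays open: the calculation does not settle it.

How many stages does the path run in? The forecast that the path would run in one stage holds: along the path the bonds change in one stage.

Look once more at C3-N8 and C2-N9: 96% into the stretch of the path in which the bonds change, the electronic energy at B3LYP-D3(BJ)/def2-SVP in the gas phase stands at 17.9 kcal/mol below the minimum at the reactant end of the path; C3-N8 is 2.50 Å long (bond order 0.06), C2-N9 is 2.52 Å long (0.06). At 96% of that stretch the path is not yet at its end: the energy there lies 12.6 kcal/mol above the minimum at the product end of the path. The calculation gives a reaction energy in electronic energy between the minima at the two ends of the path at B3LYP-D3(BJ)/def2-SVP in the gas phase that comes to -30.5 kcal/mol. B3LYP-D3(BJ)/def2-SVP puts this step's reaction energy too high: on the same geometries ωB97M-V/def2-TZVP gives -35.6 kcal/mol.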